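`c1coc([C@@:2]23[CH:4]=[CH:10][C@@H:5]([CH:6]=[CH:9]2)[CH2:3][CH2:1]3)c1>>c1coc(-[c:2]2[cH:4][cH:10][cH:5][cH:6][cH:9]2)c1.[CH2:3]=[CH2:1]`

`Clc1ccc([C@@:2]23[CH:4]=[CH:10][C@@H:5]([CH:6]=[CH:9]2)[CH2:3][CH2:1]3)cc1>>Clc1ccc(-[c:2]2[cH:4][cH:10][cH:5][cH:6][cH:9]2)cc1.[CH2:3]=[CH2:1]`

One class holds both reactions shown: taken from left to right as drawn, either one is a retro-Diels-Alder loss of an alkene from a bicyclooctadiene to an arene.

Both the 2-furyl member and the 4-chlorophenyl member are built on one bicyclic carbon core. Its two bridgehead carbons, C2 and C5, are tied together by three two-carbon bridges. In two of these bridges the carbons are joined by double bonds, C4-C10 and C6-C9, and in the third, C3-C1, they are saturated. C5 carries a hydrogen, and C2 carries the group.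

The left-hand side of each reaction is this one molecule. The right-hand side is two molecules: ethene, and an arene that bears the group. Two bonds are gone on the right-hand side: C2-C1 and C5-C3. C3-C1 rises to a double bond, and these two carbons make up the ethene. The six carbons C2, C4, C10, C5, C6 and C9 make up the arene ring. In that ring C2-C4, C2-C9, C10-C5 and C5-C6 gain double-bond character, while C4-C10 and C6-C9 are now arene ring bonds.

The one group that is changed is the 2-furyl group in one member and the 4-chlorophenyl group in the other. On both sides it sits directly on C2, an atom that loses a bond. The 2-furyl member is joined to C2 through the furan carbon next to the ring oxygen. In the 4-chlorophenyl member, the chlorine stands further off, on the ring carbon opposite the one joined to C2.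

A difference of 1.0 kcal/mol or less is too close to call; above that, the lower reaction energy is the more negative or less positive one; reactants and products keep the structures optimised at B3LYP-D3(BJ)/def2-SVP, at whichever level their energy is computed; one definition serves both members: right-hand side less left-hand side, taken between the separate, relaxed molecules of the two sides; neither the kind of energy nor the medium changes: each number is an electronic reaction energy in the gas phase.

For the reaction energy at B3LYP/def2-SVP the calculation returns -16.6 kcal/mol for the 2-furyl member and -15.7 kcal/mol for the 4-chlorophenyl member; neither is named as the lower, since 0.9 kcal/mol is too close to call.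

The 2-furyl member's reaction energy at B3LYP-D3(BJ)/def2-SVP amounts to -8.6 kcal/mol, the 4-chlorophenyl member's to -7.3 kcal/mol; the difference comes to 1.3 kcal/mol, and the lower value belongs to the 2-furyl member.

On paper, the 4-chlorophenyl member's reaction forwards and the 2-furyl member's backwards add up to an exchange, whose energy is the 4-chlorophenyl member's reaction energy less the 2-furyl member's.

As the level changes, the 2-furyl member's reaction energy shifts by +8.0 kcal/mol, the 4-chlorophenyl member's by +8.4 kcal/mol; the difference reads +0.9 kcal/mol at B3LYP/def2-SVP and +1.3 kcal/mol at B3LYP-D3(BJ)/def2-SVP and so changes by 0.4 kcal/mol.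

For 130 counted pairs from 110 reactions of the class, 0.2 kcal/mol is the median size of a difference's change, 8.3 kcal/mol that of a reaction energy's shift; in eight pairs out of ten the change is 1.0 kcal/mol or less; 65 pairs can be ranked at B3LYP/def2-SVP, and at B3LYP-D3(BJ)/def2-SVP the ranking is unchanged in 61, reversed in none and lost, as too close, in 4; this pair is one of the pairs counted for the class.

On a further pair from this class, take the difference as it stands at B3LYP/def2-SVP and use that value at B3LYP-D3(BJ)/def2-SVP: eight pairs out of ten stay within 1.0 kcal/mol; of the 65 ranked pairs the ranking survives in 61; one reaction energy alone shifts by 8.3 kcal/mol in the median, at least double the 0.2 kcal/mol of a difference; what is measured is the change of level, not the error of either level.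

This pair: a change of 0.4 kcal/mol in the difference, within the 1.0 kcal/mol that covers eight pairs in ten; no ranking can be given at B3LYP/def2-SVP; at B3LYP-D3(BJ)/def2-SVP the 2-furyl member is the lower.

How often such an estimate holds was counted on some computed cases of the class; for further cases it may hold less often.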